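In `C=[CH:9][CH2:3][CH:8](C)[NH:1]O` the nitrogen N1 carries a hydroxyl group and a hydrogen, and it is bonded to C8. C8 also bears a methyl group and is joined to the methylene carbon C3. C3 in turn is joined to C9, the inner carbon of a terminal vinyl group. The products are `C[CH:8]=[CH2:3]` and `C=[CH:9][NH:1]O`.

Which bonds must change? N1-C9 forms. C3-C9 breaks and C8-N1 breaks. C8-C3 rises to a double bond, which gives the propene. The four reacting atoms N1, C8, C3 and C9 make up a ring of four atoms at the transition state.

What would one expect from the structures alone? The forecaster reasoned that a shift of nitrogen through such a four-membered arrangement has no easy orbital pathway, so the barrier should be very high. The forecaster mistook C3-C9, which is vinylic, for an allylic bond, and so argued that it should be the first bond to loosen. It reasoned that N1-C9 could develop only once C9 is freed from C3. The forecaster pictured a transition state with C3-C9 almost gone and the new bond to nitrogen still long, and it expected that transition state to be late. The path should then behave as two stages, the forecaster thought, a breaking of bonds and then a recombination, over one saddle point.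

Two conventions come before the numbers. For the energies, what follows is electronic energy at B3LYP-D3(BJ)/def2-SVP in the gas phase wherever nothing else is named, with each barrier counted from the minimum at the reactant end of the path. For the bonds, by bond order is meant the Wiberg bond order in the IAO basis.

Where do the three bonds stand in the opening part of the stretch? The thing to look at is the distance between nitrogen and the vinyl carbon, set against the two bonds that are to be cut. In the calculation, at 25% of the stretch of the path in which the bonds change the electronic energy at B3LYP-D3(BJ)/def2-SVP in the gas phase is 63.4 kcal/mol above the minimum at the reactant end of the path, with N1-C9 at 1.65 Å (bond order 0.62), C3-C9 at 1.62 Å (0.91), C8-N1 at 1.49 Å (0.92).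

Next, look at the top of the profile and at the same three bonds there. The computed path shows that at 56% of that stretch the energy is 74.7 kcal/mol, with N1-C9 at 1.48 Å (bond order 0.93), C3-C9 at 2.23 Å (0.37), C8-N1 at 1.57 Å (0.79).

In what sequence do the bonds change? The blind forecast that C3-C9 would change before N1-C9 along the path does not hold: along the path N1-C9 changes before C3-C9. For the remaining pair, along the path C3-C9 changes before C8-N1.

Where does the saddle point lie among the bond changes? On this question the blind forecast that the transition state would be late does not hold: judged by how far the bond changes have come, the transition state is central.

Does the path fall into separate parts? The forecast that the path would run in two stages does not hold: the path has a single stage.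

How high is the climb? The path's own top corresponds to a 74.7 kcal/mol barrier in electronic energy above the minimum at the reactant end of the path at B3LYP-D3(BJ)/def2-SVP in the gas phase. A single-point energy on the same geometries yields a 78.1 kcal/mol barrier in electronic energy above the minimum at the reactant end of the path at ωB97M-V/def2-TZVP//B3LYP-D3(BJ)/def2-SVP in the gas phase. As to the height, the blind forecast of 62.0 kcal/mol for the barrier in electronic energy above the minimum at the reactant end of the path at B3LYP-D3(BJ)/def2-SVP in the gas phase was 12.7 kcal/mol too low.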